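What does the reaction `C=C[C:9]#[N+:3][O-:5].CN(c1ccccc1)[C:8]#[N:1]>>C=C[c:9]1[n:3][o:5][c:8](N(C)c2ccccc2)[n:1]1` do, bond by bond, and how high is its barrier?

The answer opens with the frontier orbitals of the two molecules, and partner A is `C=C[C:9]#[N+:3][O-:5]`, which bears N3, O5 and C9, and partner B is `CN([C:8]#[N:1])c1ccccc1`, which bears N1 and C8. Partner A has the HOMO of partner A at -6.8 eV at B3LYP-D3(BJ)/def2-SVP and the LUMO of partner A at -1.6 eV at B3LYP-D3(BJ)/def2-SVP. Partner B has the HOMO of partner B at -6.2 eV at B3LYP-D3(BJ)/def2-SVP and the LUMO of partner B at -0.6 eV at B3LYP-D3(BJ)/def2-SVP. Which occupied orbital lies nearer to the empty orbital of the other molecule? The gap from the HOMO of partner A to the LUMO of partner B at B3LYP-D3(BJ)/def2-SVP, 6.1 eV, is larger than the gap from the HOMO of partner B to the LUMO of partner A at B3LYP-D3(BJ)/def2-SVP, 4.7 eV.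

The step drawn here, read from left to right, is a 1,3-dipolar cycloaddition of a nitrile oxide to a nitrile.

Now the structures. In partner A, C9 carries the vinyl group and is triple-bonded to N3; N3 bears the positive charge and is joined to O5, which bears the negative charge. In partner B, C8 is triple-bonded to N1 and carries an amino nitrogen with a methyl group and a phenyl group. Two bonds form: C9-N1 and O5-C8. The atoms C9, N3, O5, C8 and N1 then make up the five-membered ring of the product, with the vinyl group on C9 and the amino nitrogen on C8.

Do both new bonds arise in a single passage, or does an intermediate lie between them? The path runs in one stage, and the calculation locates a saddle point with a single imaginary frequency of 393i cm-1. How long are the new bonds there? The two forming bonds have lengths of 2.03 Å for C9-N1 and 2.38 Å for O5-C8 at the transition state. The closed ring has a C9-N1 distance of 1.38 Å at the product end of the path and an O5-C8 distance of 1.35 Å.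

How far has each bond come? The bond orders are of Wiberg's kind, in the IAO basis, at B3LYP-D3(BJ)/def2-SVP. C9-N1 has covered 26% of the way to its product bond order at the transition state, and O5-C8 has covered 15% of the way to its product bond order. The old bonds of the partners show a bond order of 2.07 for C9-N3, a bond order of 2.46 for N1-C8 and a bond order of 1.35 for N3-O5. Where between the two ends does this structure lie? The two forming bonds have made 20% of their change in bond order on average, and the saddle point is early. Which of the new bonds moves sooner along the path? Along the path C9-N1 changes before O5-C8.

How high is the barrier? Unless something else is named, an energy here is a free energy (harmonic, 1 atm) at ωB97M-V/def2-TZVP on geometries from B3LYP-D3(BJ)/def2-SVP in the gas phase, and a barrier is counted from the complex of the two partners. The climb comes out as a barrier of 22.3 kcal/mol in free energy (harmonic, 1 atm) above the complex of the two partners at ωB97M-V/def2-TZVP//B3LYP-D3(BJ)/def2-SVP in the gas phase.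

What does it cost to bend each partner into its shape at the saddle point, and what comes back from their contact? The electronic distortion energy of partner A at B3LYP-D3(BJ)/def2-SVP in the gas phase, 19.1 kcal/mol, is larger than that of partner B, 4.5 kcal/mol. The 19.1 kcal/mol of electronic energy to distort partner A, the 4.5 kcal/mol of electronic energy to distort partner B and the electronic interaction energy of -16.2 kcal/mol between them add up to the barrier of 7.4 kcal/mol in electronic energy above the separated molecules at B3LYP-D3(BJ)/def2-SVP in the gas phase.

Where does the step end? The ring closes with a reaction energy in free energy (harmonic, 1 atm) between the minima at the two ends of the path at ωB97M-V/def2-TZVP//B3LYP-D3(BJ)/def2-SVP in the gas phase that comes to -50.1 kcal/mol.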